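Which bonds must be made and broken, and between which labelled atoms, when the diazo ketone and the alkyne of `CC(=O)[CH:4]=[N+:5]=[N-:3].c1coc(C[C:8]#[CH:6])n1>>CC(=O)[C@H:4]1[N:5]=[N:3][CH:6]=[C:8]1Cc1ncco1` join into one ring?

The step drawn here, read from left to right, is a 1,3-dipolar cycloaddition of a diazo compound to an alkyne.

Two bonds form: C4-C8 and N3-C6. No bond is drawn as breaking outright. C4-N5 drops to a single bond, and C8-C6, a triple bond in the alkyne, is a double bond in the product. One reactant is a diazo ketone: C4 carries one hydrogen, an acetyl group and the diazo group, whose N5 has a positive formal charge and whose N3 has a negative one. Both formal charges are gone in the product. The other reactant is a terminal alkyne: C6 carries one hydrogen, and C8 carries a methylene group joined to an oxazole ring at the ring carbon between its oxygen and its nitrogen. The product is a neutral molecule with a new five-membered ring that has two neighbouring nitrogens. Reading around this ring from C4 gives N5, N3, C6 and C8, with N5 and N3 joined by a double bond. C4 is a stereocentre in the product, and its four substituents are hydrogen, the acetyl group, N5 and C8.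

Electronic energies in the gas phase are used throughout; both levels are run on one set of geometries, from B3LYP-D3(BJ)/def2-SVP; a reaction energy is the difference between the separate, relaxed molecules of the two sides. From M06-2X/def2-TZVP to ωB97M-V/def2-TZVP this step's reaction energy goes from -47.2 kcal/mol to -52.6 kcal/mol; that is a shift of -5.4 kcal/mol. Among the 479 steps counted for this class, the shift has a median of -5.3 kcal/mol, eight of ten from -6.2 kcal/mol to -4.4 kcal/mol; this step, one of those counted, lies inside that span. On a further step of the class, its reaction energy at M06-2X/def2-TZVP less 5.3 kcal/mol stands for the one at ωB97M-V/def2-TZVP, usually to within 0.9 kcal/mol, as far as that span reaches from the median; such a margin covers the move from one level to the other and says nothing of the error left at the second. On this step: -47.2 kcal/mol less 5.3 kcal/mol gives -52.5 kcal/mol; the value computed at ωB97M-V/def2-TZVP is -52.6 kcal/mol; the difference, 0.1 kcal/mol, is inside the margin.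

How often such an estimate holds was counted on some computed cases of the class; for further cases it may hold less often.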